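The forecaster saw the drawn structures, the bonds that change, the level and the medium, and it saw no number of the calculation. The step is drawn as `CC(C)C[C:8]#[C:2][C:1](C)(C)[O:5][S:4]C>>CC(C)C[C:8]([S@:4](C)=[O:5])=[C:2]=[C:1](C)C`. The step drawn here, read from left to right, is a [2,3]-sigmatropic rearrangement of a propargylic sulfenate to an allenyl sulfoxide.

On the left, S4 carries a methyl group and is bonded to O5. O5 is bonded to C1, and C1 carries two methyl groups and the alkyne carbon C2. The triple bond joins C2 to C8, and C8 carries the isobutyl group. On the right, C8 is bonded to S4, and C8, C2 and C1 make up the allene. C8-S4 forms and C1-O5 breaks. As drawn, C2-C1 rises to a double bond, O5-S4 rises to a double bond, and the triple bond C8-C2 drops to a double bond. S4, O5, C1, C2 and C8 make up the ring of five atoms at the transition state.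

The forecaster reasoned that one sigma bond breaking and one forming through a cyclic array should keep the barrier down. It expected positive charge to begin to build on C1 as C1-O5 lengthened. The forecaster argued that the two methyl groups on C1 should stabilise that charge, so the bond could stretch far before the sulfur was strongly attached to C8. It thought the sulfur-carbon distance should be intrinsically long, so C8-S4 should remain long at the transition state. The forecaster expected the strong sulfur-oxygen bond of the sulfoxide to make the step clearly downhill. It concluded that the transition state should therefore resemble the reactant and be early. It guessed a figure for the barrier and a length for each of the two bonds.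

For the energies, unless the sentence names something else, read every energy as electronic energy at ωB97M-V/def2-TZVP on geometries from B3LYP-D3(BJ)/def2-SVP in the gas phase and every barrier as measured from the reactant at its lowest located minimum. The calculation arrives at a barrier that comes to 22.7 kcal/mol in electronic energy above the reactant at its lowest located minimum at ωB97M-V/def2-TZVP//B3LYP-D3(BJ)/def2-SVP in the gas phase for this step. The blind forecast of 18.0 kcal/mol for the barrier in electronic energy above the reactant at its lowest located minimum at ωB97M-V/def2-TZVP//B3LYP-D3(BJ)/def2-SVP in the gas phase turned out 4.7 kcal/mol too low. Between the two ends of the step lies a reaction energy that comes to 0.8 kcal/mol in electronic energy between the reactant and the product, each at its lowest located minimum at ωB97M-V/def2-TZVP//B3LYP-D3(BJ)/def2-SVP in the gas phase. The forecast that the step would be clearly downhill does not hold at this level.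

The geometry of the saddle point comes next. The bond that breaks begins with C1-O5 at 1.45 Å at the reactant end of the path and reaches C1-O5 at 2.01 Å at the transition state. The forecast of 2.15 Å for C1-O5 turned out 0.14 Å too long, which counts as a hit. The new bond has C8-S4 at 1.86 Å at the product end of the path, and the saddle point has C8-S4 at 2.38 Å at the transition state. The forecast of 2.50 Å for C8-S4 turned out 0.12 Å too long, which counts as a hit.

In the remaining figures, by bond order is meant the Wiberg bond order in the IAO basis, by charge the IAO charge, at B3LYP-D3(BJ)/def2-SVP. The optimised saddle point has C8-S4 with a bond order of 0.34 at the transition state and C1-O5 with a bond order of 0.36. Around the ring the computed values are C2-C1 with a bond order of 1.38, O5-S4 with a bond order of 1.14 and C8-C2 with a bond order of 2.33. The sulfur has 0.33 e on S4 at the reactant end of the path and 0.66 e on S4 at the transition state. The oxygen has -0.52 e on O5 at the reactant end of the path and -0.70 e on O5 at the transition state.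

Along the path the bonds change in one stage. C8-S4 stands at 44% of its change in bond order at the transition state, and C1-O5 stands at 60% of its change in bond order. The two forming and breaking bonds have made 52% of their change in bond order on average, with a synchronicity of 0.84 at the transition state. The blind forecast that the transition state would be early does not hold: the saddle point is central.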